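`O=c1o[cH:2][cH:7][cH:5][cH:1]1.COC[CH:8]=[CH2:9]>>COC[C@@H:8]1[C@H:1]2C(=O)O[C@H:2]([CH:7]=[CH:5]2)[CH2:9]1`

`O=c1o[cH:2][cH:7][cH:5][cH:1]1.C1CC1[CH:8]=[CH2:9]>>O=C1O[C@@H:2]2[CH:7]=[CH:5][C@H:1]1[C@@H:8](C1CC1)[CH2:9]2`

The two reactions drawn here belong to one class: read from left to right, each is a Diels-Alder reaction of a 2-pyrone with an alkene.

The single change between the two structures is the group on C8 of the alkene: the methoxymethyl member carries a methoxymethyl group there, the cyclopropyl member a cyclopropyl group. The alkene of the methoxymethyl member is allyl methyl ether, that of the cyclopropyl member vinylcyclopropane; in each, C8 is the substituted alkene carbon and C9 the terminal methylene carbon. The other partner, the same in both members, is a pyrone: a six-membered ring of five carbons and one oxygen, with a carbonyl group on the carbon beside that oxygen. In this ring C2 stands next to the ring oxygen and C1 next to the carbonyl carbon, and C7-C2 and C1-C5 are the drawn double bonds of the diene. In both members C1-C8 and C2-C9 form, and no bond breaks as drawn. C8-C9, C1-C5 and C7-C2 each drop to a single bond, and C5-C7 rises to a double bond. The changed group stands directly on C8, an atom that gains a bond. Each product is a bridged bicyclic lactone in which the bridgeheads C1 and C2 are linked by the ester unit, by C5-C7 and by C8-C9. The changed group stands on C8, next to the bridgehead C1.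

The numbers compared are barriers at B3LYP-D3(BJ)/def2-SVP in the gas phase; both members' barriers are counted from the separated molecules; a gap is called only where it is larger than 1.0 kcal/mol; both kinds of energy are computed on one set of geometries, optimised at B3LYP-D3(BJ)/def2-SVP, with the harmonic frequencies from there; a free energy here means 298.15 K and an ideal gas at 1 atm for every molecule; two freely moving molecules have become one body at the saddle point, which trades translation and rotation for vibration, and the free energy counts this trade where the electronic energy does not. In electronic energy the calculation gives 15.0 kcal/mol for the methoxymethyl member and 16.4 kcal/mol for the cyclopropyl member; the methoxymethyl member's is the lower by 1.4 kcal/mol. For the methoxymethyl member the barrier in free energy is 30.0 kcal/mol, for the cyclopropyl member it is 31.0 kcal/mol: the two lie 1.0 kcal/mol apart, too close to call. The methoxymethyl member's barrier moves by +15.0 kcal/mol from electronic energy to free energy, the cyclopropyl member's by +14.6 kcal/mol: the gap (the cyclopropyl member's barrier less the methoxymethyl member's) goes from +1.4 kcal/mol to +1.0 kcal/mol and so moves by 0.4 kcal/mol. Across 183 counted pairs of 132 reactions in this class, a single barrier moves by a median of 15.0 kcal/mol, the gap of a pair by a median of 0.4 kcal/mol, signs left aside; eight of ten gaps stay within 0.7 kcal/mol; counted over the 132 pairs whose gap is called in electronic energy: the same order in free energy in 119, the other order in 1, too close to call in 12; this pair is one of those counted. For a further pair of this class, the gap in electronic energy carries over to free energy as it is, within 0.7 kcal/mol in eight cases of ten; against a gap's 0.4 kcal/mol, a barrier's own median move is 15.0 kcal/mol: twice as much or more; the 0.7 kcal/mol comes from the spread of the gaps' moves and says nothing of the error of the harmonic treatment. With 0.4 kcal/mol, the move of this pair's gap lies within the allowance of 0.7 kcal/mol; the methoxymethyl member has the lower barrier in electronic energy; in free energy the two are too close to call.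

How often such an estimate holds was counted on some computed cases of the class; for further cases it may hold less often.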